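Which groups sit on the reacting atoms? The structures answer that ahead of any energy: `c1ccc([C:3]#[N+:5][CH2-:6])cc1.C[CH:1]=[CH2:8]>>C[C@@H:1]1[C:3](c2ccccc2)=[N:5][CH2:6][CH2:8]1`. C3 carries the phenyl group and is bonded to N5; N5 is bonded to the methylene end C6. As drawn, N5 bears the formal positive charge and C6 the formal negative one. In the alkene, C1 carries the methyl group and C8 is the terminal methylene end. C3-C1 and C6-C8 form, so a five-membered ring closes through C1, C3, N5, C6 and C8. In the product, C3 and N5 are joined by a double bond, C1-C8 has dropped from a double to a single bond, and the phenyl group and the methyl group stand on neighbouring ring atoms.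

The step drawn here, read from left to right, is a 1,3-dipolar cycloaddition of a nitrile ylide to an alkene.

The saddle point and the minima on both sides were optimised at B3LYP-D3(BJ)/def2-SVP, and every other level here is a single point on those structures. What remains open? How high is the barrier at the geometry's own level, what does each other level give, and how far does each stand from that reference?

An energy is needed now. What follows is electronic energy at B3LYP-D3(BJ)/def2-SVP in the gas phase, with each barrier counted from the separated molecules, wherever nothing else is named.

The two molecules on their way to the saddle point face a barrier that comes to 4.2 kcal/mol in electronic energy above the separated molecules at B3LYP-D3(BJ)/def2-SVP in the gas phase. Can one number be trusted alone? A sceptic asks what other levels say of this saddle point. One answer is a barrier that comes to 6.5 kcal/mol in electronic energy above the separated molecules at M06-2X/6-311+G(d,p)//B3LYP-D3(BJ)/def2-SVP in the gas phase. A second basis set with that functional brings a barrier that comes to 7.4 kcal/mol in electronic energy above the separated molecules at M06-2X/def2-TZVP//B3LYP-D3(BJ)/def2-SVP in the gas phase. Another functional, with that same basis set, supplies a barrier that comes to 7.9 kcal/mol in electronic energy above the separated molecules at ωB97X-D/def2-TZVP//B3LYP-D3(BJ)/def2-SVP in the gas phase. A further one, again with that basis set, supplies a barrier that comes to 7.2 kcal/mol in electronic energy above the separated molecules at ωB97M-V/def2-TZVP//B3LYP-D3(BJ)/def2-SVP in the gas phase. Back at the basis set of the geometry, the remaining functional returns a barrier that comes to 3.3 kcal/mol in electronic energy above the separated molecules at PBE0-D3(BJ)/def2-SVP//B3LYP-D3(BJ)/def2-SVP in the gas phase.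

Does the other end of the path need the same caution? For the whole step, from the two molecules to the ring, the geometry's own level yields a reaction energy of -71.5 kcal/mol in electronic energy between the separate, relaxed molecules of the two sides at B3LYP-D3(BJ)/def2-SVP in the gas phase. In the sequence used for the barriers, the single points begin with a reaction energy of -76.2 kcal/mol in electronic energy between the separate, relaxed molecules of the two sides at M06-2X/6-311+G(d,p)//B3LYP-D3(BJ)/def2-SVP in the gas phase. The second basis set returns a reaction energy of -74.0 kcal/mol in electronic energy between the separate, relaxed molecules of the two sides at M06-2X/def2-TZVP//B3LYP-D3(BJ)/def2-SVP in the gas phase. The next two functionals report a reaction energy of -76.0 kcal/mol in electronic energy between the separate, relaxed molecules of the two sides at ωB97X-D/def2-TZVP//B3LYP-D3(BJ)/def2-SVP in the gas phase and a reaction energy of -77.4 kcal/mol in electronic energy between the separate, relaxed molecules of the two sides at ωB97M-V/def2-TZVP//B3LYP-D3(BJ)/def2-SVP in the gas phase. The closing single point gives a reaction energy of -81.7 kcal/mol in electronic energy between the separate, relaxed molecules of the two sides at PBE0-D3(BJ)/def2-SVP//B3LYP-D3(BJ)/def2-SVP in the gas phase.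

How far, then, does each level stand from the reference on the barrier? Take the first pair. With B3LYP-D3(BJ)/def2-SVP as the reference, M06-2X/6-311+G(d,p)//B3LYP-D3(BJ)/def2-SVP gives a barrier, counted from the separated molecules, that is 2.3 kcal/mol higher, in electronic energy in the gas phase. With B3LYP-D3(BJ)/def2-SVP as the reference, M06-2X/def2-TZVP//B3LYP-D3(BJ)/def2-SVP gives a barrier, counted from the separated molecules, that is 3.2 kcal/mol higher, in electronic energy in the gas phase. Then come the next two functionals. With B3LYP-D3(BJ)/def2-SVP as the reference, ωB97X-D/def2-TZVP//B3LYP-D3(BJ)/def2-SVP gives a barrier, counted from the separated molecules, that is 3.7 kcal/mol higher, in electronic energy in the gas phase. With B3LYP-D3(BJ)/def2-SVP as the reference, ωB97M-V/def2-TZVP//B3LYP-D3(BJ)/def2-SVP gives a barrier, counted from the separated molecules, that is 3.0 kcal/mol higher, in electronic energy in the gas phase. There remains the level that shares the basis set of the geometry: with B3LYP-D3(BJ)/def2-SVP as the reference, PBE0-D3(BJ)/def2-SVP//B3LYP-D3(BJ)/def2-SVP moves the barrier, counted from the separated molecules, by no more than 0.9 kcal/mol, in electronic energy in the gas phase: the two values count as about the same.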